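`COc1ccc([C:1]#[N+:3][CH2-:2])cc1.C[Se][CH:8]=[CH2:5]`

C1-C5 and C2-C8 are the two bonds to be made in `COc1ccc([C:1]#[N+:3][CH2-:2])cc1.C[Se][CH:8]=[CH2:5]>>COc1ccc([C:1]2=[N:3][CH2:2][C@H:8]([Se]C)[CH2:5]2)cc1`. As drawn, from left to right, this step is a 1,3-dipolar cycloaddition of a nitrile ylide to an alkene.

The left side holds two molecules. One is the nitrile ylide `[CH2-:2][N+:3]#[C:1]c1ccc(OC)cc1`, whose reacting chain runs from C1 through N3 to C2. C1 is joined to N3 by a triple bond, N3 bears the formal positive charge, and C2 is a methylene carbon bearing the formal negative charge. C1 also carries a benzene ring, which has a methoxy group para to the point of attachment. The other molecule is methyl vinyl selenide, `[CH2:5]=[CH:8][Se]C`, in which C5 and C8 are the two carbons of the double bond. C5 is the terminal methylene carbon. C8 bears one hydrogen and the methylseleno group.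

The right side holds one molecule, `COc1ccc([C:1]2=[N:3][CH2:2][C@H:8]([Se]C)[CH2:5]2)cc1`, which carries no formal charges. Its ring has five members, four carbons and one nitrogen. The new bond C1-C5 links the carbon carrying the benzene ring to the methylene end of the selenide, and the new bond C2-C8 links the methylene carbon of the ylide to the carbon carrying selenium. C5-C8 drops to a single bond. The carbon-nitrogen triple bond of the ylide appears as a double bond on the product side, the one double bond of the ring. No atom pair bonded on the left side is parted on the right. C8 is a stereocentre, drawn with one configuration, and its four substituents are hydrogen, the methylseleno group, C2 and C5.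

One set of geometries, optimised at B3LYP-D3(BJ)/def2-SVP, serves both levels; the comparison is of electronic energies in the gas phase; by reaction energy is meant the difference between the separate, relaxed molecules of the two sides. At M06-2X/def2-TZVP this step's reaction energy is -74.2 kcal/mol; at ωB97M-V/def2-TZVP it is -78.2 kcal/mol; that is a shift of -4.0 kcal/mol. In this class, with 262 steps counted, the median shift is -3.8 kcal/mol, with eight of ten between -4.3 kcal/mol and -3.4 kcal/mol; among those counted, this step lies inside that span. For a further step of this class, take 3.8 kcal/mol off the value at M06-2X/def2-TZVP, and the result estimates that step's reaction energy at ωB97M-V/def2-TZVP, usually to within 0.5 kcal/mol, that span's farthest reach from its median; such a margin covers the move from one level to the other and says nothing of the error left at the second. Applied to this step, the rule turns -74.2 kcal/mol into -78.0 kcal/mol (less 3.8 kcal/mol); the value computed at ωB97M-V/def2-TZVP is -78.2 kcal/mol; the difference, 0.2 kcal/mol, is inside the margin.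

How often such an estimate holds was counted on some computed cases of the class; for further cases it may hold less often.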